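What does the transition state look like in `Fc1ccc([N:9]=[N+:3]=[N-:5])cc1.N#C[C:6](C#N)=[CH2:4]>>N#C[C:6]1(C#N)[N:5]=[N:3][N:9](c2ccc(F)cc2)[CH2:4]1`, and what does the climb to it cost?

The forecaster thought at first sight that the two cyano groups on C6 would pull electron density out of the alkene. As drawn, from left to right, this step is a 1,3-dipolar cycloaddition of an azide to an alkene. Partner A is `[N-:5]=[N+:3]=[N:9]c1ccc(F)cc1`, which bears N3, N5 and N9, and partner B is `[CH2:4]=[C:6](C#N)C#N`, which bears C4 and C6.

Read the drawing with me before we go on. N9 is the azide nitrogen that carries the fluorophenyl ring, N5 is the azide nitrogen at the far end, and N3 stands between them. C6 carries both cyano groups, and C4 is the methylene end of the alkene. N9-C4 and N5-C6 are the two bonds that form, and C4-C6 and N3-N9 each drop to a single bond. The product is drawn with a five-membered ring.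

Now back to the forecaster's reasoning, one thought at a time. The forecaster reasoned that the alkene would supply the low-lying empty orbital and that the azide would supply the filled one. It expected that empty orbital to be concentrated on C4 because the cyano groups should drain C6. It expected the filled orbital to be largest on N9. So N9-C4 should be the dominant bonding contact at the transition state. N5-C6 was expected to stay appreciably longer because N5 should carry less of the relevant orbital and C6 should be becoming a quaternary center.

The height of the climb was a separate question. The forecaster reasoned that a small orbital gap between the azide and the alkene would lower the barrier. It thought that closing two pi systems into a ring would cost entropy. It judged that counting from the weakly bound complex would add little. It guessed a free-energy barrier from that balance. It expected an early transition state because both forming bonds should still be long compared with their final single-bond lengths and the alkene should be only modestly pyramidalized.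

Now let us take the calculation, one question at a time, beginning with the path itself: the path runs in one stage. The saddle point on it has a single imaginary frequency of 455i cm-1. Of the stretching of the two forming bonds in the imaginary mode, N9-C4 makes up 69%.

Your next question is the length of each new bond. At the saddle point the optimised structure has an N9-C4 distance of 1.92 Å at the transition state. On this distance, the forecast of 2.12 Å for N9-C4 was 0.20 Å too long. Turn to the bond at C6, where the computed geometry shows an N5-C6 distance of 2.38 Å. The forecast of 2.45 Å for N5-C6 was 0.07 Å too long, which counts as a hit. The finished ring has an N9-C4 distance of 1.46 Å at the product end of the path and an N5-C6 distance of 1.54 Å.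

Now for the cost of the climb. Energies are given in free energy (low modes after Grimme, 1 atm) at ωB97M-V/def2-TZVP//B3LYP-D3(BJ)/def2-SVP in the gas phase and a barrier is counted from the complex of the two partners, unless something else is named. Start with the frontier orbitals of the two partners: the gap from the HOMO of partner B to the LUMO of partner A at B3LYP-D3(BJ)/def2-SVP, 7.4 eV, is larger than the gap from the HOMO of partner A to the LUMO of partner B at B3LYP-D3(BJ)/def2-SVP, 3.4 eV. Bending each partner into shape and letting the two interact comes next: the 17.2 kcal/mol of electronic energy to distort partner A, the 8.8 kcal/mol of electronic energy to distort partner B and the electronic interaction energy of -15.3 kcal/mol between them add up to the barrier of 10.7 kcal/mol in electronic energy above the separated molecules at B3LYP-D3(BJ)/def2-SVP in the gas phase. The step as a whole carries a reaction energy of -11.2 kcal/mol in free energy (low modes after Grimme, 1 atm) between the minima at the two ends of the path at ωB97M-V/def2-TZVP//B3LYP-D3(BJ)/def2-SVP in the gas phase. For the barrier itself, the calculation arrives at a 21.5 kcal/mol barrier in free energy (low modes after Grimme, 1 atm) above the complex of the two partners at ωB97M-V/def2-TZVP//B3LYP-D3(BJ)/def2-SVP in the gas phase. The blind forecast of 21.0 kcal/mol for the barrier in free energy (low modes after Grimme, 1 atm) above the complex of the two partners at ωB97M-V/def2-TZVP//B3LYP-D3(BJ)/def2-SVP in the gas phase was 0.5 kcal/mol too low, which counts as a hit.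

That leaves the look of the transition state, and for this we need a measure of bonding: the bond orders are of Wiberg's kind, in the IAO basis and the charges are IAO charges, at B3LYP-D3(BJ)/def2-SVP. The saddle point carries a bond order of 0.47 for N9-C4 at the transition state and a bond order of 0.24 for N5-C6. Inside the partners the calculation has a bond order of 1.37 for C4-C6 and a bond order of 2.20 for N5-N3. N9-C4 has covered 48% of the way to its product bond order, and N5-C6 has covered 26% of the way to its product bond order. The two forming bonds have made 37% of their change in bond order on average, with a synchronicity of 0.71 at the transition state. On where this saddle point lies along the path, the blind forecast that the transition state would be early holds: this is an early transition state.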